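`[BH3-:5][NH3+:8].C[C:3](CC1OCCO1)=[O:1]>>[BH2:5][NH2:8].C[C@@H:3](CC1OCCO1)[OH:1]`

`[BH3-:5][NH3+:8].C[C:3](CF)=[O:1]>>[BH2:5][NH2:8].C[C@H:3](CF)[OH:1]`

Each of the two reactions drawn here, read from left to right, is a transfer of two hydrogens from an amine borane to a carbonyl group.

One change separates the two drawings: the substituent on the ketone's methylene carbon. In the 1,3-dioxolan-2-yl member that carbon holds a five-membered ring with two oxygens, attached through the ring carbon between them. In the fluoro member it holds a fluorine atom. The rest of the ketone is shared: a methyl group and that methylene sit on the carbonyl carbon C3, and O1 is the carbonyl oxygen. The changed group is on neither C3 nor O1. It hangs on the neighbour of C3, two bonds from that carbon, and the methylene carbon carries no label of its own. The other reactant is identical in both members: B5 bonded to N8, negative formal charge on boron, positive formal charge on nitrogen, three hydrogens on each. H5 is one of the hydrogens on B5, and H8 is one of those on N8. The bond changes are the same in both members: H5-C3 forms and B5-H5 breaks; H8-O1 forms and H8-N8 breaks; C3-O1 drops to a single bond. Each member gives a secondary alcohol, with the former H5 on C3, the former H8 on O1 and the changed group still in place. Each also gives the same boron-nitrogen molecule, with two hydrogens on B5 and two on N8.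

Two barriers that lie 1.0 kcal/mol or less apart count as too close to call; one set of geometries, from B3LYP-D3(BJ)/def2-SVP, serves both levels; the numbers compared are electronic energies in the gas phase; both members' barriers are counted from the separated molecules.

At M06-2X/def2-TZVP the barrier is 4.8 kcal/mol for the 1,3-dioxolan-2-yl member and 3.2 kcal/mol for the fluoro member: the fluoro member has the lower barrier, by 1.6 kcal/mol.

The 1,3-dioxolan-2-yl member's barrier stands at 7.0 kcal/mol and the fluoro member's at 5.4 kcal/mol at ωB97M-V/def2-TZVP: the fluoro member has the lower barrier, by 1.6 kcal/mol.

The barriers move by +2.2 kcal/mol for the 1,3-dioxolan-2-yl member and by +2.2 kcal/mol for the fluoro member between M06-2X/def2-TZVP and ωB97M-V/def2-TZVP; the gap, the fluoro member's barrier less the 1,3-dioxolan-2-yl member's, stays at -1.6 kcal/mol: unchanged to the tenth.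

Among 85 counted pairs that 88 reactions of the class form, a single barrier moves by a median of 1.9 kcal/mol, the gap of a pair by a median of 0.2 kcal/mol, signs left aside; eight of ten gaps stay within 0.3 kcal/mol; of the 49 pairs whose gap is called at M06-2X/def2-TZVP, the order at ωB97M-V/def2-TZVP is the same in 48, the reverse in none and too close to call in 1; this pair is one of those counted.

Where a further pair of the class comes in, the gap at M06-2X/def2-TZVP stands for the gap at ωB97M-V/def2-TZVP, give or take 0.3 kcal/mol in eight cases of ten; a barrier by itself moves by 1.9 kcal/mol in the median, at least twice as far as a gap (0.2 kcal/mol); these numbers are on the change of level alone, not on how true either level is.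

This pair's own move of the gap, 0.0 kcal/mol, lies within the 0.3 kcal/mol that covers eight cases of ten; the pair's order holds: the fluoro member has the lower barrier at M06-2X/def2-TZVP and at ωB97M-V/def2-TZVP.

How often such an estimate holds was counted on some computed cases of the class; for further cases it may hold less often.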